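`[CH2:8]1[CH2:3][CH2:6][CH2:2][CH2:7][C:1]1([CH2:5]O)[CH2:4]NC(c1nc2c(cccc2-c2ccccc2)[nH]1)=O`

The part that moves is the saturated carbon ring C1-C7-C2-C6-C3-C8, drawn here within the whole molecule: `[CH2:8]1[CH2:3][CH2:6][CH2:2][CH2:7][C:1]1([CH2:5]O)[CH2:4]NC(c1nc2c(cccc2-c2ccccc2)[nH]1)=O`. No bond forms or breaks: this is a cyclohexane ring passing out of its chair. C1 is the quaternary ring atom; it bears C4, the methylene bonded to the amide nitrogen, and C5, the methylene carrying the hydroxyl group. The amide carbonyl leads to a benzimidazole with a phenyl group on its benzene ring. In the chair, C4 on C1 is axial and C5 on C1 is equatorial. The path starts from this chair, which need not be the lower one. The ring starts as a chair and finishes as a twist-boat. A neural network potential named OrbMol v2 gave both geometries and energies.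

The forecaster began from the bare ring, whose cost of leaving the chair came from torsional strain, as ring bonds were forced toward eclipsing and the perfect staggering was lost. It then adjusted for the groups on C1. It judged that C4 was pressed against the hydrogens on C2 and C3, which left the start somewhat strained, and that tilting C4 away released part of that strain and trimmed both the barrier and the end energy. It also saw that the twist-boat could splay the two groups around C1 into almost equivalent positions, an arrangement that suited a quaternary centre. Against this it weighed a hydrogen bond between the hydroxyl and the amide, and reasoned that the contact mostly survived, perhaps a little strained, as the shared attachment of C4 and C5 held their spatial relation with little change. The phenyl-bearing benzimidazole it treated as a remote spectator, with minor dispersion changes at most. In the end it settled on a barrier just under that of the parent ring and a twist-boat a little below the parent gap.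

Values are gas-phase electronic energy, measured from the starting form. The path crosses a saddle point 10.2 kcal/mol above the start. The path was traced from a single starting conformer. On the barrier the forecaster said 10.0 kcal/mol, which is 0.2 kcal/mol too low. The step ends 4.1 kcal/mol above its start. For the end minus the start the guess stood at 5.0 kcal/mol, 0.9 kcal/mol too high. The potential imitates ωB97M-V/def2-TZVPD. From the twist-boat, the ring faces a barrier of 6.1 kcal/mol for the way back. The ring's puckering amplitude moves from 0.55 Å through 0.58 Å at the top of the barrier to 0.78 Å. The other chair lies beyond this step and was left out.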